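The methoxy member is `CO[C:6]1=[CH:9][CH:5]=[CH:3][C@@H:1]1[SiH3:7]>>CO[C:6]1([SiH3:7])[CH:9]=[CH:5][CH:3]=[CH:1]1`, and the 3-methoxyphenyl member is `COc1cccc([C:6]2=[CH:9][CH:5]=[CH:3][C@@H:1]2[SiH3:7])c1>>COc1cccc([C:6]2([SiH3:7])[CH:9]=[CH:5][CH:3]=[CH:1]2)c1`.

The two reactions shown share their class: either one, taken from left to right as drawn, is a [1,5]-sigmatropic shift of a silyl group around a cyclopentadiene ring.

Same in both members: a five-membered carbon ring carrying one silyl group. On the left-hand side of each reaction, the silyl group, Si7, stands on C1, the one saturated ring carbon, which also carries a hydrogen. On the right-hand side of each, Si7 stands on C6, and C6 is the one saturated ring carbon. Changes, told once for both members: Si7-C6 forms and Si7-C1 breaks. C1-C3 and C9-C5 rise to double bonds. C6-C9 and C5-C3 drop to single bonds.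

The one group changed from member to member is the one on C6. In the methoxy member, it is a methoxy group, with its oxygen bonded directly to C6. In the 3-methoxyphenyl member, a phenyl ring carbon is bonded to C6, and the methoxy oxygen sits further off, on the meta carbon of that phenyl ring. On the left-hand side, this group stands on C6, next to C1, the carbon holding Si7. On the right-hand side, it stands on C6 with Si7 on that same carbon.

Right-hand side less left-hand side, taken between the reactant and the product, each at its lowest located minimum: that is either member's reaction energy; lower means further towards the negative; at 1.0 kcal/mol or less apart, two reaction energies are too close to call; the four numbers rest on the structures optimised at B3LYP-D3(BJ)/def2-SVP; what is compared throughout is the electronic reaction energy in the gas phase.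

At B3LYP/def2-SVP the methoxy member shows a reaction energy of 15.9 kcal/mol, the 3-methoxyphenyl member one of 8.5 kcal/mol, so that the 3-methoxyphenyl member lies 7.4 kcal/mol lower.

At B3LYP-D3(BJ)/def2-SVP, 14.8 kcal/mol is computed as the reaction energy of the methoxy member, 7.4 kcal/mol as that of the 3-methoxyphenyl member; the 3-methoxyphenyl member's reaction energy is the lower of the two, by 7.4 kcal/mol.

The difference, the 3-methoxyphenyl member's reaction energy less the methoxy member's, is itself a reaction energy: that of a formal exchange, the 3-methoxyphenyl member's reaction run forwards and the methoxy member's run backwards.

On going from B3LYP/def2-SVP to B3LYP-D3(BJ)/def2-SVP the reaction energy of the methoxy member shifts by -1.1 kcal/mol, the one of the 3-methoxyphenyl member by -1.1 kcal/mol; the difference is -7.4 kcal/mol both times: unchanged to the tenth.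

In this class, where 132 pairs of 107 reactions are counted, by size, reaction energies shift by 1.1 kcal/mol in the median and differences change by 0.5 kcal/mol; eight in ten differences change by no more than 0.9 kcal/mol; ranking is possible at B3LYP/def2-SVP for 94 pairs: at B3LYP-D3(BJ)/def2-SVP the ranking comes out the same in 90, opposite in none, too close to call in 4; this pair is part of that count.

On a further pair from this class, the difference at B3LYP/def2-SVP serves as the estimate at B3LYP-D3(BJ)/def2-SVP, to within 0.9 kcal/mol eight times out of ten; the ranking is kept in 90 of 94 ranked pairs; the 0.5 kcal/mol of a difference compares with 1.1 kcal/mol for a reaction energy on its own: at least double; what is measured is the change of level, not the error of either level.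

The rule holds exactly here: the difference is the same to the tenth at both settings; the 3-methoxyphenyl member stays the lower member, at B3LYP/def2-SVP and at B3LYP-D3(BJ)/def2-SVP.

How often such an estimate holds was counted on some computed cases of the class; for further cases it may hold less often.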